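`CC[C:3](=[O:8])/[CH:2]=[C:4](/C)[O:7][C:1](=O)c1ccccc1F`

Bonds to make and break, by label: O8-C1 and O7-C1, in `CC[C:3](=[O:8])/[CH:2]=[C:4](/C)[O:7][C:1](=O)c1ccccc1F>>CC/[C:3]([O:8][C:1](=O)c1ccccc1F)=[CH:2]/[C:4](C)=[O:7]`. The step drawn here, read from left to right, is a 1,5-shift of an acyl group between the two oxygens of an enol ester of a 1,3-dicarbonyl compound.

Reactant, then. It is an open chain of six carbons, running from the ethyl group on C3 through C2 to the methyl group on C4. C3 is a ketone carbon: double bond to O8, single bonds to the ethyl group and to C2. C2 bears one hydrogen and has a double bond to C4. C4 carries the methyl group and O7. O7 is the enol oxygen, single-bonded to C4 and to C1. C1 is the acyl carbon, with its own carbonyl oxygen and a benzene ring that has a fluorine ortho to the point where C1 is attached. As drawn, C3 and O7 stand on the same side of the C2-C4 double bond, with the methyl group on the other side.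

C1 is the atom that changes partners: O8-C1 forms and O7-C1 breaks. Its carbonyl oxygen and its ring stay bonded to it, and neither appears among the changing bonds. Along the chain, O8-C3 drops to a single bond, C3-C2 rises to a double bond, C2-C4 drops to a single bond, and C4-O7 rises to a double bond.

New in the product: C3 now bears the ethyl group and the ester oxygen O8, and C4 is a ketone carbon with O7 as its carbonyl oxygen. As drawn, O8 and C4 stand on the same side of the C3-C2 double bond.

Geometries from B3LYP-D3(BJ)/def2-SVP; on them electronic energies in the gas phase, barriers from the reactant at its lowest located minimum. From B3LYP-D3(BJ)/def2-SVP to B3LYP-D3(BJ)/def2-TZVP this step's barrier goes from 12.9 kcal/mol to 12.9 kcal/mol: by 0.0 kcal/mol. Of its class 160 steps are computed alike: for them that move has a median of -0.1 kcal/mol, and eight of ten lie between -0.5 kcal/mol and +0.7 kcal/mol: this step lies inside that span. A small median move, -0.1 kcal/mol: on a next step of this class computed alike allow for 0.8 kcal/mol around the barrier at B3LYP-D3(BJ)/def2-SVP with the median added: so near the sum came to the barrier at B3LYP-D3(BJ)/def2-TZVP in eight of ten or more of these steps. Tried on this step: 12.8 kcal/mol expected, 12.9 kcal/mol found at B3LYP-D3(BJ)/def2-TZVP: off by 0.1 kcal/mol, inside the allowance.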